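Read `[H]/N=[C:5](/C)[NH:3][CH:6]=[CH2:7]` as drawn. C5 carries an imine nitrogen and a methyl group, and it is tied by a single bond to N3. N3 bears one hydrogen and a vinyl group, made of C6 and the terminal methylene carbon C7. In the product `[H]/N=[C:5](/C)[CH2:7]/[CH:6]=[N:3]\[H]` the same C5, with its imine nitrogen and its methyl group unchanged, sits on C7.

Which bonds have to change? C5-C7 forms and N3-C5 breaks. N3-C6 rises to a double bond, and C6-C7 drops to a single bond. The four atoms C5, N3, C6 and C7 make up the ring of the transition state, and one molecule stands on each side of the arrow.

What would one expect from the structures alone? The forecaster reasoned that a shift through so small a ring would lack the easy orbital overlap that a roomier cyclic rearrangement would have, so the barrier should be high. The forecaster thought that the imine nitrogen on C5 could spread whatever electron deficiency develops there as N3-C5 loosens. It reasoned that the three atoms left behind could likewise share charge among themselves. The forecaster concluded that the breaking bond should be stretched beyond its normal length while the new carbon-carbon bond would still be long. It reasoned that the stabilisation of the amidine would be given up as soon as N3-C5 lengthens, and that the new bond would gain strength only afterwards, so the breaking bond was expected to be the further along of the two.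

Now the geometry at the saddle point. The calculation gives C5-C7 at 2.36 Å and N3-C5 at 2.20 Å at the transition state. On the forming bond: the forecast of 2.20 Å for C5-C7 came out 0.16 Å too short. On the breaking bond: the forecast of 2.00 Å for N3-C5 came out 0.20 Å too short.

How far has each bond come? A word on the measure used: bond orders are Wiberg bond orders in the IAO basis and charges are IAO charges, at B3LYP-D3(BJ)/def2-SVP on the data set's geometries. The calculation gives a C5-C7 bond order of 0.21 at the transition state and an N3-C5 bond order of 0.24. Turned into shares of the change: C5-C7 has made 21% of its change in bond order, and N3-C5 has made 79% of its change in bond order. On the two changing bonds: the blind forecast that N3-C5 would be further along than C5-C7 at the transition state holds: at the transition state, N3-C5 is further along than C5-C7. The three-atom unit that C5 moves over shows an N3-C6 bond order of 1.30 at the transition state and a C6-C7 bond order of 1.35. Where does the charge sit? The calculation puts a charge of 0.32 e on C5, with a charge of -0.55 e on N3 and a charge of -0.42 e on C7. On where the saddle point stands between the two sides: on average the two forming and breaking bonds stand at 50% of their change in bond order, and this is a central transition state.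

Only now the energies, and a convention for them: unless something else is named, an energy here is an electronic energy at B3LYP-D3/TZVP in the gas phase, and a barrier is counted from the reactant as the data set optimised it on its own. The energies are the RGD1 data set's own, at B3LYP-D3/TZVP; the set assigned the saddle point to this reaction with a trained classifier and reports no path followed from it at a DFT level; bond orders and charges are ours, at B3LYP-D3(BJ)/def2-SVP on the data set's geometries. How high is the climb? The calculation gives a barrier in electronic energy at B3LYP-D3/TZVP in the gas phase (above the reactant as the data set optimised it on its own) that comes to 83.1 kcal/mol. On the barrier: the blind forecast of 50.0 kcal/mol for the barrier in electronic energy at B3LYP-D3/TZVP in the gas phase (above the reactant as the data set optimised it on its own) came out 33.1 kcal/mol too low. For the two sides set against each other, the calculation gives a reaction energy of 7.8 kcal/mol in electronic energy at B3LYP-D3/TZVP in the gas phase (between the molecules of the two sides, each as the data set optimised it on its own). For the way back it gives a 75.4 kcal/mol reverse barrier in electronic energy at B3LYP-D3/TZVP in the gas phase (above the product as the data set optimised it on its own).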